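`O=C(C(F)(F)F)[C:9]1([C:8](=[O:1])[N-:3][Br:4])CC1`

I start with what is drawn. The molecule holds a three-membered carbon ring. One ring carbon, C9, carries two carbonyl groups. One of them is a ketone whose other side is a trifluoromethyl group. The other is C8, double-bonded to O1 and single-bonded to N3. N3 bears the negative formal charge, and it also holds Br4. That is the reacting corner: C9, C8, O1, N3 and Br4. The two remaining ring carbons are plain methylene groups.

Here is the step: `O=C(C(F)(F)F)[C:9]1([C:8](=[O:1])[N-:3][Br:4])CC1>>O=C(C(F)(F)F)[C:9]1([N:3]=[C:8]=[O:1])CC1.[Br-:4]`.

The step drawn here, read from left to right, is a Hofmann rearrangement of an N-haloamide anion to an isocyanate and a halide ion.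

Now I read the changes off the two sides. C9-N3 forms. C9-C8 breaks. N3-Br4 breaks. One bond forms and two break. C8-N3 rises to a double bond. Bromine ends as a free ion with the negative charge. C9 keeps its ring and its ketone, and it trades C8 for N3. That is my list of changes, and I commit to it. The path runs in one stage.

I want a yardstick for the energies. Unless the sentence names something else, read every energy as electronic energy at B3LYP-D3(BJ)/ma-def2-SVP (with p functions on hydrogen) in a conductor-like polarizable continuum model of water and every barrier as measured from the minimum at the reactant end of the path; the geometries were optimised in that medium too. I want one for the bonds too: the bond orders are of Wiberg's kind, in the IAO basis.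

I walk the path from the reactant end. C9 is the carbon to watch, then N3, then Br4. Three distances carry the account: C9-N3, C9-C8 and N3-Br4.

At 3% of the stretch of the path in which the bonds change, the electronic energy at B3LYP-D3(BJ)/ma-def2-SVP (with p functions on hydrogen) in a conductor-like polarizable continuum model of water is 7.3 kcal/mol above the minimum at the reactant end of the path, with C9-N3 at 2.31 Å (bond order 0.04), C9-C8 at 1.57 Å (0.86), N3-Br4 at 2.17 Å (0.83).

Next I look for the saddle. Where does the transition state lie? The transition state lies at 40% of the stretch of the path in which the bonds change.

How far have the bond changes come there? Judged by how far the bond changes have come at the transition state, 45% on average (under 40% early, over 60% late), the transition state is central; the per cent of the stretch says where it lies on the way, which is another measure.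

How high is that saddle? The calculation finds a barrier that comes to 19.0 kcal/mol above the minimum at the reactant end of the path, in electronic energy at B3LYP-D3(BJ)/ma-def2-SVP (with p functions on hydrogen) in a conductor-like polarizable continuum model of water. Beside it stands a barrier that comes to 21.8 kcal/mol above the minimum at the reactant end of the path, in electronic energy at ωB97M-V/def2-TZVP//B3LYP-D3(BJ)/ma-def2-SVP (with p functions on hydrogen) in a conductor-like polarizable continuum model of water.

Now the two breaking bonds, C9-C8 and N3-Br4. Do they change together, or one after the other? Along the path C9-C8 lags behind N3-Br4.

I take each bond on its own now. Where does N3-Br4 reach the midpoint of its change? N3-Br4 reaches half of its change at 32% of the stretch of the path in which the bonds change.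

And C9-C8? C9-C8 reaches half of its change at 49% of that stretch.

And the new bond, C9-N3? C9-N3 reaches half of its change at 51% of that stretch.

I move to the other side of the saddle. Again I check C9, N3 and Br4.

At 77% of the stretch of the path in which the bonds change, the electronic energy at B3LYP-D3(BJ)/ma-def2-SVP (with p functions on hydrogen) in a conductor-like polarizable continuum model of water is 8.7 kcal/mol below the minimum at the reactant end of the path, with C9-N3 at 1.57 Å (bond order 0.82), C9-C8 at 1.96 Å (0.14), N3-Br4 at 2.93 Å (0.01).

At 77% of that stretch the path is not yet at its end: the energy there lies 32.0 kcal/mol above the minimum at the product end of the path. The step as a whole carries a -40.7 kcal/mol reaction energy between the minima at the two ends of the path, in electronic energy at B3LYP-D3(BJ)/ma-def2-SVP (with p functions on hydrogen) in a conductor-like polarizable continuum model of water.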